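Student: Which bonds change in this boron compound, and what does it become?

Tutor: Take the drawing as it stands: `CC(C)(C1CCC1)[CH:5]=[O+:8][BH3-:1]>>CC(C)(C1CCC1)[CH2:5][O:8][BH2:1]`. On the left, C5 carries one hydrogen and stands next to a quaternary carbon. That neighbouring carbon bears two methyl groups and a four-membered carbon ring. C5 is doubly bonded to O8, and O8 is singly bonded to B1, which holds three hydrogens, H1 among them. The formal charges on that side are plus on O8 and minus on B1.

The step drawn here, read from left to right, is a hydride shift from boron to carbon in the Lewis adduct of a borane and a carbonyl compound.

Read along the chain from B1 through O8 to C5: H1 stands on B1 on the left and on C5 on the right, two atoms along. The new bond on the product side is H1-C5, and the bond that is gone is B1-H1. In the same step C5-O8 drops to a single bond. The product is an uncharged molecule: the formal charges drawn on O8 and B1 are gone, and O8 stands between B1 and C5 with a single bond to each. C5 now bears two hydrogens, one of them the former H1, and B1 bears two. Boron has three bonds in the product, where the left side draws four.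

Throughout this class one molecule becomes another; a reaction energy here is the product side's energy less the reactant side's, taken between the reactant and the product, each at its lowest located minimum; the geometries, the harmonic frequencies and the energies all come from one level, B3LYP-D3(BJ)/def2-SVP in the gas phase; each species counts as an ideal gas at 1 atm, 298.15 K. The electronic reaction energy of this step, -36.8 kcal/mol, becomes -33.6 kcal/mol in free energy: the correction amounts to +3.2 kcal/mol. By itself the entropy term is +1.0 kcal/mol: no molecule is gained or lost, so little free motion is traded for vibration or back; the rest of the correction, +2.2 kcal/mol, is zero-point energy and thermal enthalpy. Whatever the class, over 14,077 computed steps in which one molecule becomes another, the largest with 26 non-hydrogen atoms, the median correction is 0.0 kcal/mol, four in five from -1.7 kcal/mol to +2.8 kcal/mol; for any such step of a class not counted here the electronic reaction energy stands as the estimate; margin 2.8 kcal/mol. In this class by itself 253 steps are counted: a median correction of +2.8 kcal/mol, with four in five from +1.7 kcal/mol to +3.7 kcal/mol; the step told here stands inside that range. To estimate the reaction energy in free energy of a further step of this class, add 2.8 kcal/mol to its electronic reaction energy and allow 1.1 kcal/mol, as far as that range reaches from the median; what the margin covers is the correction's spread, not the error of a reaction energy. Here the rule by the count of molecules leaves -36.8 kcal/mol as it stands, and the calculation gives -33.6 kcal/mol: a gap of 3.2 kcal/mol, outside that rule's margin of 2.8 kcal/mol. With the class's median instead, -36.8 kcal/mol plus 2.8 kcal/mol makes -34.0 kcal/mol, 0.4 kcal/mol away from the computed -33.6 kcal/mol, inside the class's margin of 1.1 kcal/mol; on this step the class's rule is the closer of the two.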